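`C[C@H:7]([CH:1]=[CH2:9])[CH2:4][C:2](c1ccccc1)=[CH2:3]`

A methyl group sits on C7 and a phenyl group sits on C2, and those are the only substituents on the six-carbon chain that reacts here: `C[C@H:7]([CH:1]=[CH2:9])[CH2:4][C:2](c1ccccc1)=[CH2:3]>>C/[CH:7]=[CH:1]\[CH2:9][CH2:3][C:2](c1ccccc1)=[CH2:4]`. Walk along that chain in the starting material, `[CH2:9]=[CH:1][C@@H:7](C)[CH2:4][C:2](=[CH2:3])c1ccccc1`. C9 is a bare methylene end, double-bonded to C1. C1 is attached to C7, which carries the methyl group and one hydrogen. C7 is attached to the methylene C4, and C4 to C2. C2 carries the phenyl group and is double-bonded to C3, the other bare methylene end. So the molecule has two carbon-carbon double bonds, one at each end of the chain, with C7 and C4 between them. C7 has four different groups on it and is the one stereocentre in the drawing.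

Now turn to the product, `[CH2:4]=[C:2]([CH2:3][CH2:9]/[CH:1]=[CH:7]\C)c1ccccc1`. The two bare ends, C9 and C3, are joined there by a new single bond, and the chain is cut between C7 and C4. C7 now has a double bond to C1 and keeps its methyl group and its hydrogen; the drawing puts the methyl group and C9 on the same side of that double bond. C2 keeps the phenyl group and now has a double bond to C4, which has become the methylene end of the product. The stereocentre at C7 is gone. No atom enters or leaves: starting material and product are isomers, with two double bonds on each side of the arrow. At the saddle point in the calculation, the reacting atoms form a ring of six atoms, a chair. How high is the pass for this reorganisation?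

No structure was relaxed in a solvent: each number there rests on single points at the gas-phase geometries and is set against the gas phase; energies are electronic, at B3LYP-D3(BJ)/def2-SVP, the barrier counted from the minimum at the reactant end of the path; 0.5 kcal/mol or less counts as about the same. For this shift of bonds the calculation finds a barrier of 29.7 kcal/mol in the gas phase. Acetonitrile leaves the barrier unchanged to the tenth of a kcal/mol in the conductor-like model and lowers it by 1.1 kcal/mol in SMD: the first counts as about the same as in the gas phase. Toluene leaves the barrier unchanged to the tenth of a kcal/mol in the conductor-like model and lowers it by 1.0 kcal/mol in SMD: the first counts as about the same as in the gas phase. Between the two solvents in the conductor-like model the barrier differs by 0.0 kcal/mol, which counts as about the same. Charges are IAO charges. The labelled atoms are the chain carbons C9, C1, C7, C4, C2 and C3: C9-C3 forms, C7-C4 breaks, C1-C7 rises to a double bond, C4-C2 rises to a double bond, C9-C1 drops to a single bond and C2-C3 drops to a single bond. At the transition state the labelled atoms bear about as much charge, signs aside, as at the reactant end of the path. In every 100 steps computed alike whose labelled atoms bear about as much charge, signs aside, at the transition state, acetonitrile in the conductor-like model lowers the barrier in 48, raises it in 17 and leaves it about the same in 35: this step belongs to the 35 with about the same barrier; in SMD acetonitrile lowers this step's barrier.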